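The question: in the step `COC(OC)[CH2:3][C:4](=[O:1])[N-:5][O:2][C:7](C)=O>>COC(OC)[CH2:3][N:5]=[C:4]=[O:1].C[C:7](=O)[O-:2]`, how high is the barrier and what does the transition state look like?

The forecaster could see the structures, the bonds that change, the level and the medium, and it could see no number of the calculation. In the anion, N5 carries the negative charge and stands between C4, the carbonyl carbon, and O2, the oxygen of the acetoxy group. C4 is joined to C3, a methylene carbon, and C3 is joined to a carbon with two methoxy groups. Three drawn changes define the step: C3-N5 forms, C3-C4 breaks and N5-O2 breaks. The products are an isocyanate, in which N5 is doubly bonded to C4 and C4 is doubly bonded to O1, and acetate, which takes O2 away as a carboxylate.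

The step drawn here, read from left to right, is a Lossen rearrangement of an O-acyl hydroxamate anion to an isocyanate and a carboxylate ion.

The forecaster pictured the nitrogen anion expelling acetate while C3 slid from C4 onto N5. It expected the two methoxy oxygens to give C3 only modest stabilisation. The migration should then resemble that of a simple alkyl group. Acetate should depart as a well stabilised anion. The forecaster reasoned that the surrounding continuum would stabilise the separating charge. The forecaster concluded that a good leaving group would bring the barrier down relative to a poorer one. The forecaster inferred its figure for the barrier from these points. At the transition state C3-N5 should still be long, since the migration would be only part way along. N5-O2 should be stretched beyond a normal single bond and should still be unsevered. The forecaster expected a central transition state from the good leaving group and the charged framework.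

The answer begins with the geometry. For the forming bond, the computed path gives a C3-N5 distance of 1.44 Å at the product end of the path and a C3-N5 distance of 2.01 Å at the transition state. The forecast of 2.05 Å for C3-N5 was 0.04 Å too long, which counts as a hit.

The breaking bond to the acetate oxygen comes next. It starts from an N5-O2 distance of 1.46 Å at the reactant end of the path and stands at an N5-O2 distance of 2.22 Å at the transition state. The forecast of 1.90 Å for N5-O2 was 0.32 Å too short.

The remaining drawn change is the bond that C3 leaves, with a C3-C4 distance of 1.53 Å at the reactant end of the path and a C3-C4 distance of 1.74 Å at the transition state.

The three bonds now need a common measure: by bond order is meant the Wiberg bond order in the IAO basis, by charge the IAO charge, at B3LYP-D3(BJ)/ma-def2-SVP (with p functions on hydrogen). The optimised structure has a bond order of 0.34 for C3-N5 at the transition state. The bond order of N5-O2 at the transition state, 0.21, is smaller than that of C3-C4, 0.54. Around the reacting centre stand a bond order of 1.74 for C4-N5 at the transition state, a bond order of 1.62 for C4-O1 and a bond order of 1.41 for O2-C7. Set against the two ends of the path, C3-N5 has made 33% of its change in bond order, and C3-C4 has made 43% of its change in bond order. N5-O2 has made 77% of its change in bond order, and the three forming and breaking bonds have made 51% of their change in bond order on average. The blind forecast that the transition state would be central holds: this is a central transition state. Along the path N5-O2 changes before C3-N5, and along the path C3-C4 lags behind N5-O2. The path has a single stage.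

The charges come next, atom by atom. The calculation sets a charge of -0.28 e on O2 at the reactant end of the path beside a charge of -0.61 e on O2 at the transition state. Next stand a charge of -0.41 e on N5 at the reactant end of the path and a charge of -0.29 e on N5 at the transition state. Then come a charge of -0.30 e on C3 at the reactant end of the path and a charge of -0.22 e on C3 at the transition state.

That leaves the energetics, and for these, unless something else is named, an energy here is an electronic energy at ωB97M-V/def2-TZVP on geometries from B3LYP-D3(BJ)/ma-def2-SVP (with p functions on hydrogen) in a conductor-like polarizable continuum model of water, and a barrier is counted from the minimum at the reactant end of the path; the geometries were optimised in that medium too. From end to end the step comes to a -28.6 kcal/mol reaction energy in electronic energy between the minima at the two ends of the path at ωB97M-V/def2-TZVP//B3LYP-D3(BJ)/ma-def2-SVP (with p functions on hydrogen) in a conductor-like polarizable continuum model of water. The medium enters as well: going from the gas phase to a conductor-like polarizable continuum model of water at B3LYP-D3(BJ)/ma-def2-SVP (with p functions on hydrogen), both on the geometries optimised in a conductor-like polarizable continuum model of water, in electronic energy, lowers the barrier, counted from the reactant at its lowest located minimum, by 2.9 kcal/mol. Last comes the height of the climb itself: the barrier in electronic energy above the minimum at the reactant end of the path in a conductor-like polarizable continuum model of water, always with the saddle point and the minima on both sides as optimised at B3LYP-D3(BJ)/ma-def2-SVP (with p functions on hydrogen), comes to 29.8 kcal/mol at B3LYP-D3(BJ)/ma-def2-SVP (with p functions on hydrogen), 33.2 kcal/mol at M06-2X/def2-TZVP, 31.2 kcal/mol at PBE0-D3(BJ)/def2-TZVP, 31.8 kcal/mol at ωB97X-D/def2-TZVP and 32.4 kcal/mol at ωB97M-V/def2-TZVP. The blind forecast of 22.0 kcal/mol for the barrier in electronic energy above the minimum at the reactant end of the path at ωB97M-V/def2-TZVP//B3LYP-D3(BJ)/ma-def2-SVP (with p functions on hydrogen) in a conductor-like polarizable continuum model of water was 10.4 kcal/mol too low.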